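`C/C(=N\N)[CH2:8][C:2]#[N:1]`

Three atoms make the ring where everything happens: C8, C2 and N1. I start from `C/C(=N\N)[CH2:8][C:2]#[N:1]`. The methylene carbon C8 holds the cyano group through C2, and N1 sits at the outer end of the triple bond. The product is `C/C(=N\N)[CH2:8][N+:1]#[C-:2]`. There C8 holds N1, and C2 is the terminal atom. As drawn, N1 now bears a positive formal charge and C2 a negative one.

What must change? C8-C2 breaks. C8-N1 forms. The triple bond between C2 and N1 is drawn triple on both sides. The methyl group and the hydrazone unit are drawn the same on both sides too, and I leave them alone. At the saddle point the reacting atoms close the ring of three atoms: C8 is in contact with both ends of the two-atom unit while that unit turns round.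

Now I need an energy, and I fix the convention before any number. For everything below, the level is B3LYP-D3(BJ)/def2-SVP in the gas phase and the energies are given in electronic energy, unless something else is named; a barrier is counted from the minimum at the reactant end of the path. The saddle point and the minima on both sides were optimised at that level. Every other level is a single point on those structures.

My questions are these. How high is the climb from the nitrile? How far does that number move when the level changes? Which way does each shift go?

I take the barriers before anything else, with the dispersion term off and then the other levels by name. In the calculation, with the saddle point and the minima on both sides kept as optimised at B3LYP-D3(BJ)/def2-SVP, the barrier in electronic energy above the minimum at the reactant end of the path in the gas phase comes to 61.8 kcal/mol at B3LYP-D3(BJ)/def2-SVP, 62.2 kcal/mol at B3LYP/def2-SVP, 59.3 kcal/mol at M06-2X/def2-TZVP and 58.4 kcal/mol at ωB97M-V/def2-TZVP.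

Next question: where does the isonitrile end of the path lie against the nitrile end? At the geometry's own level I get a 20.2 kcal/mol reaction energy in electronic energy between the minima at the two ends of the path at B3LYP-D3(BJ)/def2-SVP in the gas phase. Dropping the dispersion term leaves a 20.4 kcal/mol reaction energy in electronic energy between the minima at the two ends of the path at B3LYP/def2-SVP//B3LYP-D3(BJ)/def2-SVP in the gas phase. The next level returns a 20.4 kcal/mol reaction energy in electronic energy between the minima at the two ends of the path at M06-2X/def2-TZVP//B3LYP-D3(BJ)/def2-SVP in the gas phase. The final one returns a 20.8 kcal/mol reaction energy in electronic energy between the minima at the two ends of the path at ωB97M-V/def2-TZVP//B3LYP-D3(BJ)/def2-SVP in the gas phase.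

Now the shifts of the barrier, same order of levels. As for the dispersion term, at B3LYP-D3(BJ)/def2-SVP, in electronic energy, the D3(BJ) dispersion term moves the barrier, counted from the minimum at the reactant end of the path, by 0.4 kcal/mol, which counts as about the same. Then the next level: set against B3LYP-D3(BJ)/def2-SVP, M06-2X/def2-TZVP//B3LYP-D3(BJ)/def2-SVP lowers the barrier, counted from the minimum at the reactant end of the path, by 2.5 kcal/mol, both in electronic energy in the gas phase. And the final level: set against B3LYP-D3(BJ)/def2-SVP, ωB97M-V/def2-TZVP//B3LYP-D3(BJ)/def2-SVP lowers the barrier, counted from the minimum at the reactant end of the path, by 3.4 kcal/mol, both in electronic energy in the gas phase.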